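Three groups sit next to palladium in the step shown here, and the aryl ring on boron is the fourth neighbour.

`[Pd+:5](<-[OH:2][B-:3](O)(O)[c:1]1ccc(F)cc1)([c:6]1nc(SCc2cc(Oc3ccccc3)ccc2)nc2nc(N)sc21)<-[P:4](C(C)(C)C)(C(C)(C)C)C>>[Pd:5](<-[OH:2][B:3](O)O)([c:6]1nc(nc2nc(sc12)N)SCc1cccc(c1)Oc1ccccc1)(<-[P:4](C(C)(C)C)(C)C(C)(C)C)[c:1]1ccc(F)cc1`

Pd5 carries di-tert-butylmethylphosphine through P4. C6 belongs to a fused pair of rings, a pyrimidine and a thiazole, which bears an amino group and a sulfur chain ending in a phenoxybenzyl group. O2 is a hydroxyl oxygen on B3, and B3 also holds two further hydroxyl groups and, through C1, a para-fluorophenyl ring. The drawing shows a transmetalation from a bound boronate. C1 leaves B3 for Pd5. C1 already touches Pd5 at the start, though the drawing shows no bond between the two. OrbMol v2 (a neural network potential) gave structures and energies.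

A forecaster looked at the drawing alone and reasoned as follows. The forecaster took the cationic palladium centre and the electron-rich borate as a pair, with the carbon-boron bond at C1 already polarised toward the metal, and saw the aryl group held in a loose contact at the site opposite P4. No ligand had to leave and no site had to open, so the four-membered ring of Pd5, O2, B3 and C1 needed only to tighten at the metal and open at boron. Real bond breaking still lay ahead, which led the forecaster to a modest barrier despite this preorganisation. The electron-poor fused ring at C6 seemed to keep the metal electrophilic, while the para-fluoro group seemed to matter hardly at all. The phosphine opposite the incoming aryl, strongly donating and bulky, was thought to keep Pd5-C1 somewhat stretched at the saddle. The forecaster therefore placed the saddle early to central, with C1-B3 lengthened only part of the way.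

The potential was trained to match ωB97M-V in def2-TZVPD. The computed energies come first in the comparison with that forecast. The zero is the starting form, with gas-phase electronic energy. The path crosses a saddle point 12.3 kcal/mol above the start. One initial conformer stands behind the barrier. End minus start comes to 0.0 kcal/mol, and the two count as level. The guess for the barrier, 10.0 kcal/mol, lay 2.3 kcal/mol too low. Only this step of the coupling was computed, starting from the bound boronate. At the top of the barrier C1 stands opposite P4, and O2 opposite C6. The angle C6-Pd5-O2 runs from 173° in the starting form to 170° at the top of the barrier and to 172° in the final form. Pd5-O2 is 2.13 Å in the starting form and 2.16 Å at the top of the barrier. At the top of the barrier Pd5-P4 is 2.33 Å; it is 2.29 Å in the starting form and 2.39 Å in the final form. B3-O2 goes from 1.55 Å through 1.47 Å at the top of the barrier to 1.40 Å. The two bonds at C1 complete the account, the forming one first. Pd5-C1 is 2.32 Å in the starting form, 2.15 Å at the top of the barrier and 2.04 Å in the final form. On the forming bond at the transition state the forecaster gave 2.24 Å, which is 0.09 Å too long. In the starting form C1-B3 is 1.65 Å, at the top of the barrier 2.02 Å. On the breaking bond at the transition state the forecaster offered 1.92 Å, which is 0.10 Å too short.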